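The forecaster had the two drawn structures, the list of bonds that change, and the method that would be used. It had no geometry of the saddle point and no energy. The starting material is `O[C@H]1CCOC1`, a five-membered ring ether carrying a hydroxyl group. In the labelled drawing, `O[C@@H]1C[O:3][CH2:5]C1`, C5 is the ring carbon next to the ring oxygen O3, and it carries the two hydrogens H5a and H5b. On paper the step is simple to describe. C5-H5a breaks, C5-H5b breaks, and H5a-H5b forms, so dihydrogen leaves from a single carbon. What remains is `O[C@H]1C[C-:5]=[O+:3]C1`, drawn with a double bond between O3 and C5 and with opposite formal charges on those two atoms. The three reacting atoms C5, H5a and H5b make a three-membered ring at the saddle point.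

The forecaster reasoned that a lone pair on O3 would lean into the emptied carbon and make the loss of dihydrogen conceivable at all. It still expected a costly step, since two carbon-hydrogen bonds would have to be given up against one new bond between the hydrogens. The hydroxyl group was expected to stay a spectator. On the geometry, the forecaster pictured a lopsided arrangement in which C5-H5b would stay the hinge and C5-H5a would be the stretched bond. It expected H5a to swing over toward H5b. The forecaster argued that so costly a step should have a transition state that looks like the products, and that the bond between the hydrogens should already be close to its final length there.

Now to the geometry that the calculation gives. At the start the two bonds at C5 are ordinary ones, with C5-H5a measuring 1.10 Å at the reactant end of the path and C5-H5b measuring 1.11 Å. The saddle point shows 0.96 Å for H5a-H5b and 1.27 Å for C5-H5a and 1.87 Å for C5-H5b at the transition state. Free dihydrogen at the end of the path has H5a-H5b measuring 0.76 Å at the product end of the path. On the two carbon-hydrogen bonds the calculation finds that C5-H5a at the transition state, 1.27 Å, is shorter than C5-H5b, 1.87 Å. The guess that C5-H5b would stay the hinge and C5-H5a would be the stretched bond does not hold: the roles are reversed.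

How far has each bond gone? A word on the terms: bond orders are Wiberg bond orders in the IAO basis and charges are IAO charges, at B3LYP-D3(BJ)/def2-SVP. By that count, H5a-H5b has made 40% of its change in bond order at the transition state, C5-H5a has made 42% of its change in bond order, and C5-H5b has made 51% of its change in bond order. The calculation also gives a bond order of 1.26 for C5-O3, which speaks to the part that O3 plays. The charges tell where the electrons of the leaving pair sit. The calculation gives H5b with a charge of 0.11 e at the reactant end of the path and H5a with a charge of 0.13 e. At the saddle point it gives H5b with a charge of -0.10 e at the transition state and H5a with a charge of 0.14 e. As for the course of the path, along the path the bonds change in one stage.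

That leaves the price of the step. On the convention, what follows is electronic energy at ωB97M-V/def2-TZVP on geometries from B3LYP-D3(BJ)/def2-SVP in the gas phase wherever nothing else is named, with each barrier counted from the minimum at the reactant end of the path. The calculation gives a barrier of 90.2 kcal/mol in electronic energy above the minimum at the reactant end of the path at ωB97M-V/def2-TZVP//B3LYP-D3(BJ)/def2-SVP in the gas phase. The products, the ring fragment and dihydrogen, lie at a reaction energy of 70.9 kcal/mol in electronic energy between the minima at the two ends of the path at ωB97M-V/def2-TZVP//B3LYP-D3(BJ)/def2-SVP in the gas phase.

The guesses can now be taken one by one. On the height of the climb, the blind forecast of 86.0 kcal/mol for the barrier in electronic energy above the minimum at the reactant end of the path at ωB97M-V/def2-TZVP//B3LYP-D3(BJ)/def2-SVP in the gas phase came out 4.2 kcal/mol too low. On the distance between the two hydrogens, the blind forecast of 0.98 Å for H5a-H5b at the transition state came out 0.02 Å too long, which counts as a hit. On the carbon-hydrogen bond that was pictured as the stretched one, the forecast of 1.48 Å for C5-H5a came out 0.21 Å too long. On the place of the saddle point along the path, the blind forecast that the transition state would be late does not hold: the transition state is central.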